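Groups first, read off `C[CH:2]=[N+:3]=[N-:6].C[C:1]#[C:5]C>>C[C@@H:2]1[N:3]=[N:6][C:5](C)=[C:1]1C`: C2 of the diazo compound carries a methyl group and one hydrogen, and the alkyne has one methyl group on each of C1 and C5. The step drawn here, read from left to right, is a 1,3-dipolar cycloaddition of a diazo compound to an alkyne. On the left, the diazo compound is a chain of C2, N3 and N6, with a double bond between C2 and N3 and another between N3 and N6, a formal plus on N3 and a formal minus on N6. Its partner is a four-carbon chain with the triple bond C1-C5 in the middle. On the right stands one neutral molecule, a five-membered ring of C2, N3, N6, C5 and C1, with double bonds between N3 and N6 and between C5 and C1. Two bonds are new: C2-C1 forms and N6-C5 forms. No bond breaks outright: C2-N3 drops to a single bond, and C1-C5 drops to a double bond. C2 ends up with four different neighbours, namely methyl, hydrogen, N3 and C1, and is drawn with one configuration. Reaction energies are differences between the separate, relaxed molecules of the two sides; the comparison is of electronic energies in the gas phase; only the level of the energy changes: the geometries are those of B3LYP-D3(BJ)/def2-SVP. The reaction energy of this step is -47.6 kcal/mol at B3LYP/def2-SVP, -54.4 kcal/mol at B3LYP-D3(BJ)/def2-SVP; that is a shift of -6.8 kcal/mol. Over 479 counted steps of this class, the same change of level shifts the reaction energy by -7.3 kcal/mol in the median, by -9.5 kcal/mol to -5.5 kcal/mol in eight of ten; this step, one of those counted, lies inside that span. For a further step in this class, the reaction energy at B3LYP-D3(BJ)/def2-SVP is estimated as the one at B3LYP/def2-SVP less 7.3 kcal/mol, allowing 2.2 kcal/mol, that span's farthest reach from its median; the margin is on the shift between the two levels alone, not on how accurate either level is. Applied to this step, the rule turns -47.6 kcal/mol into -54.9 kcal/mol (less 7.3 kcal/mol); the value computed at B3LYP-D3(BJ)/def2-SVP is -54.4 kcal/mol, a gap of 0.5 kcal/mol, inside the margin.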